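`COC(OC)[C:6]1=[CH:4][CH2:8]C[CH2:1]1`

The dimethoxymethyl group sits on C6, one end of the ring double bond to C4. H1 stands on C1, the ring neighbour of C6, and H8 stands on C8, the ring neighbour of C4; a methylene group joins C8 and C1. The step as drawn is `COC(OC)[C:6]1=[CH:4][CH2:8]C[CH2:1]1>>COC(OC)[C:6]1=[CH:1]C[CH:8]=[CH:4]1.[H][H]`. As drawn, from left to right, this step is a loss of dihydrogen from a five-membered ring (a 1,4-elimination across the ring). The H8-H1 bond forms, and H8-C8 and C1-H1 break; C8-C4 and C6-C1 each rise to a double bond, and C4-C6 drops to a single bond.

The forecaster reasoned that the transition state would have to stretch the H8-C8 and C1-H1 bonds while the H8-H1 bond would still be long. The dimethoxymethyl group was expected to act as a spectator that would leave the energetics of the parent ring intact. The forecaster reasoned that giving up two such bonds for one new pi bond and the H8-H1 bond would be clearly uphill. It thought that the product diene would gain only modest stabilization from conjugation. The forecaster concluded that the step should be endothermic in electronic energy, and that the barrier should lie a good deal above the reaction energy.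

For the energies that follow, the level is ωB97M-V/def2-TZVP//B3LYP-D3(BJ)/def2-SVP in the gas phase and the energies are given in electronic energy, unless something else is named; a barrier is counted from the reactant at its lowest located minimum. The calculation finds a 64.7 kcal/mol barrier in electronic energy above the reactant at its lowest located minimum at ωB97M-V/def2-TZVP//B3LYP-D3(BJ)/def2-SVP in the gas phase. The blind forecast of 62.0 kcal/mol for the barrier in electronic energy above the reactant at its lowest located minimum at ωB97M-V/def2-TZVP//B3LYP-D3(BJ)/def2-SVP in the gas phase was 2.7 kcal/mol too low. Between the two sides of the step, the computed result is a reaction energy of 33.8 kcal/mol in electronic energy between the separate, relaxed molecules of the two sides at ωB97M-V/def2-TZVP//B3LYP-D3(BJ)/def2-SVP in the gas phase. The blind forecast of 30.0 kcal/mol for the reaction energy in electronic energy between the separate, relaxed molecules of the two sides at ωB97M-V/def2-TZVP//B3LYP-D3(BJ)/def2-SVP in the gas phase was 3.8 kcal/mol too low.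

The same saddle point can be quoted in other kinds of energy. Zero-point energy is the vibrational energy that a molecule retains even in its lowest state. Going from electronic energy to electronic energy with zero-point energy at B3LYP-D3(BJ)/def2-SVP in the gas phase lowers the barrier, counted from the reactant at its lowest located minimum, by 4.9 kcal/mol. The count then stands at a 59.8 kcal/mol barrier in electronic energy with zero-point energy above the reactant at its lowest located minimum at ωB97M-V/def2-TZVP//B3LYP-D3(BJ)/def2-SVP in the gas phase. Enthalpy comes next, with a 59.4 kcal/mol barrier in enthalpy above the reactant at its lowest located minimum at ωB97M-V/def2-TZVP//B3LYP-D3(BJ)/def2-SVP in the gas phase. The step to free energy brings a 60.1 kcal/mol barrier in free energy (harmonic, 1 atm) above the reactant at its lowest located minimum at ωB97M-V/def2-TZVP//B3LYP-D3(BJ)/def2-SVP in the gas phase. The treatment of the low modes gives a 60.2 kcal/mol barrier in free energy (low modes after Grimme, 1 atm) above the reactant at its lowest located minimum at ωB97M-V/def2-TZVP//B3LYP-D3(BJ)/def2-SVP in the gas phase. On the other standard state, the harmonic treatment stands at a 60.1 kcal/mol barrier in free energy (harmonic, 1 M) above the reactant at its lowest located minimum at ωB97M-V/def2-TZVP//B3LYP-D3(BJ)/def2-SVP in the gas phase. The corresponding entry with the low modes treated is a 60.2 kcal/mol barrier in free energy (low modes after Grimme, 1 M) above the reactant at its lowest located minimum at ωB97M-V/def2-TZVP//B3LYP-D3(BJ)/def2-SVP in the gas phase.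

The count can also begin elsewhere. Taken from the end of the path itself, the computed value is a 64.7 kcal/mol barrier in electronic energy above the minimum at the reactant end of the path at ωB97M-V/def2-TZVP//B3LYP-D3(BJ)/def2-SVP in the gas phase.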